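`COC(=O)[CH:4]=[N+:5]=[N-:7].CC[CH:9]=[S:1]`

Start with what you can read off the drawing: a methyl ester group sits on C4 of the diazo compound, next to the terminal nitrogen pair N5 and N7, and an ethyl group sits on C9 of the thiocarbonyl partner, as `COC(=O)[CH:4]=[N+:5]=[N-:7].CC[CH:9]=[S:1]>>CC[C@H:9]1[N:7]=[N:5][C@H:4](C(=O)OC)[S:1]1` shows. The step drawn here, read from left to right, is a 1,3-dipolar cycloaddition of a diazo compound to a thiocarbonyl group.

What do you have on the left? Two molecules. The first is `COC(=O)[CH:4]=[N+:5]=[N-:7]`, an open chain of C4, N5 and N7, in which C4 also carries one hydrogen, N5 bears a formal plus charge and N7 a formal minus charge. The second is `CC[CH:9]=[S:1]`, in which C9 is double-bonded to S1 and also carries one hydrogen.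

And on the right? One neutral molecule, `CC[C@H:9]1[N:7]=[N:5][C@H:4](C(=O)OC)[S:1]1`, with a ring of five atoms: S1, C4, N5, N7 and C9. Which bonds are new? C4-S1 forms, and N7-C9 forms. Which bonds are gone? None of the drawn links is lost outright, but C4-N5 drops to a single bond, and S1-C9 drops to a single bond. What sits at the ring carbons now? C4 bears the ester group and one hydrogen, C9 bears the ethyl group and one hydrogen, and both carbons are drawn as stereocentres.

Reaction energies are differences between the separate, relaxed molecules of the two sides; all energies are electronic energies in the gas phase; both levels are run on one set of geometries, from B3LYP-D3(BJ)/def2-SVP. At M06-2X/def2-TZVP this step's reaction energy is -27.6 kcal/mol; at ωB97M-V/def2-TZVP it is -31.0 kcal/mol; that is a shift of -3.4 kcal/mol. Among the 71 steps counted for this class, the same change of level shifts the reaction energy by -3.3 kcal/mol in the median, by -4.0 kcal/mol to -2.6 kcal/mol in eight of ten; among those counted, this step lies inside that span. With a further step of this class in hand, its reaction energy at M06-2X/def2-TZVP less 3.3 kcal/mol stands for the one at ωB97M-V/def2-TZVP; the margin is 0.7 kcal/mol (how far the span above reaches from its median); that margin is on the change of level alone. Applied to this step, the rule turns -27.6 kcal/mol into -30.9 kcal/mol (less 3.3 kcal/mol); at ωB97M-V/def2-TZVP the calculation gives -31.0 kcal/mol; the difference, 0.1 kcal/mol, is inside the margin.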